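Which bonds have to be made? In `CC(=O)[CH:8]=[N+:7]=[N-:9].COC[C:1](C)=[S:3]>>COC[C@@:1]1(C)[N:9]=[N:7][C@@H:8](C(C)=O)[S:3]1`, C8-S3 forms and N9-C1 forms. C8-N7 and S3-C1 each drop to a single bond. Reading the product around, C8, N7, N9, C1 and S3 close a ring of five atoms. The step drawn here, read from left to right, is a 1,3-dipolar cycloaddition of a diazo compound to a thiocarbonyl group.

What has to be known next is how high this step stands, and a sceptic asks at once what that height is counted in. One saddle point can carry several correct numbers, so which kind of energy is meant, and which level? What follows is electronic energy at ωB97M-V/def2-TZVP on geometries from B3LYP-D3(BJ)/def2-SVP in the gas phase wherever nothing else is named, with each barrier counted from the separated molecules. On that footing the calculation finds a barrier in electronic energy above the separated molecules at ωB97M-V/def2-TZVP//B3LYP-D3(BJ)/def2-SVP in the gas phase that comes to 7.5 kcal/mol.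

Each barrier below comes with a shift, counted at the level of the geometries. What does zero-point energy do? The step then has a barrier in electronic energy with zero-point energy above the separated molecules at ωB97M-V/def2-TZVP//B3LYP-D3(BJ)/def2-SVP in the gas phase that comes to 9.2 kcal/mol. Going from electronic energy to electronic energy with zero-point energy at B3LYP-D3(BJ)/def2-SVP in the gas phase raises the barrier, counted from the separated molecules, by 1.7 kcal/mol.

And the enthalpy? Next in line comes a barrier in enthalpy above the separated molecules at ωB97M-V/def2-TZVP//B3LYP-D3(BJ)/def2-SVP in the gas phase that comes to 8.5 kcal/mol. Going from electronic energy to enthalpy at B3LYP-D3(BJ)/def2-SVP in the gas phase moves the barrier, counted from the separated molecules, by 1.0 kcal/mol, which counts as about the same.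

The free energy of activation is the difference in free energy between the transition state and the separated reactants at a stated temperature and standard state. What number does it take here? This step carries a barrier in free energy (harmonic, 1 atm) above the separated molecules at ωB97M-V/def2-TZVP//B3LYP-D3(BJ)/def2-SVP in the gas phase that comes to 23.4 kcal/mol. Going from electronic energy to free energy (harmonic, 1 atm) at B3LYP-D3(BJ)/def2-SVP in the gas phase raises the barrier, counted from the separated molecules, by 15.9 kcal/mol.

The treatment of the low modes is the next thing to check. With that choice the step shows a barrier in free energy (low modes after Grimme, 1 atm) above the separated molecules at ωB97M-V/def2-TZVP//B3LYP-D3(BJ)/def2-SVP in the gas phase that comes to 23.6 kcal/mol. Going from electronic energy to free energy (low modes after Grimme, 1 atm) at B3LYP-D3(BJ)/def2-SVP in the gas phase raises the barrier, counted from the separated molecules, by 16.1 kcal/mol.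

The standard state is still open. Changing it alone leaves a barrier in free energy (harmonic, 1 M) above the separated molecules at ωB97M-V/def2-TZVP//B3LYP-D3(BJ)/def2-SVP in the gas phase that comes to 21.5 kcal/mol. Going from electronic energy to free energy (harmonic, 1 M) at B3LYP-D3(BJ)/def2-SVP in the gas phase raises the barrier, counted from the separated molecules, by 14.0 kcal/mol. Both choices at once leave a barrier in free energy (low modes after Grimme, 1 M) above the separated molecules at ωB97M-V/def2-TZVP//B3LYP-D3(BJ)/def2-SVP in the gas phase that comes to 21.7 kcal/mol. Going from electronic energy to free energy (low modes after Grimme, 1 M) at B3LYP-D3(BJ)/def2-SVP in the gas phase raises the barrier, counted from the separated molecules, by 14.2 kcal/mol.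

Is the electronic number tied to one functional and basis set? Take the same structures and ask again. Keeping the structures of the saddle point and of the minima on both sides as B3LYP-D3(BJ)/def2-SVP gave them, the barrier in electronic energy above the separated molecules in the gas phase is 2.4 kcal/mol at B3LYP-D3(BJ)/def2-SVP, 7.0 kcal/mol at B3LYP-D3(BJ)/def2-TZVP, 6.2 kcal/mol at M06-2X/6-311+G(d,p), 11.1 kcal/mol at ωB97X-D/def2-TZVP and 7.5 kcal/mol at ωB97M-V/def2-TZVP. How far does each stand from the level of the geometries? In electronic energy in the gas phase, the change from B3LYP-D3(BJ)/def2-SVP to B3LYP-D3(BJ)/def2-TZVP//B3LYP-D3(BJ)/def2-SVP raises the barrier, counted from the separated molecules, by 4.6 kcal/mol. In electronic energy in the gas phase, the change from B3LYP-D3(BJ)/def2-SVP to M06-2X/6-311+G(d,p)//B3LYP-D3(BJ)/def2-SVP raises the barrier, counted from the separated molecules, by 3.8 kcal/mol. In electronic energy in the gas phase, the change from B3LYP-D3(BJ)/def2-SVP to ωB97X-D/def2-TZVP//B3LYP-D3(BJ)/def2-SVP raises the barrier, counted from the separated molecules, by 8.7 kcal/mol.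

Where does the step lead? It ends at `COC[C@@]1(C)N=N[C@@H](C(C)=O)S1`. The path shows a -15.6 kcal/mol reaction energy in electronic energy between the minima at the two ends of the path at B3LYP-D3(BJ)/def2-SVP in the gas phase. The step has a -23.7 kcal/mol reaction energy in electronic energy between the minima at the two ends of the path at ωB97M-V/def2-TZVP//B3LYP-D3(BJ)/def2-SVP in the gas phase.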